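`[BH3-:3][NH3+:8].C[C:2](CC1OCCO1)=[O:6]>>[BH2:3][NH2:8].C[C@@H:2](CC1OCCO1)[OH:6]`

`[BH3-:3][NH3+:8].COC(=O)OC[C:2](C)=[O:6]>>[BH2:3][NH2:8].COC(=O)OC[C@@H:2](C)[OH:6]`

As drawn, from left to right, either reaction is a transfer of two hydrogens from an amine borane to a carbonyl group.

The single change between the two structures lies in the ketone: the 1,3-dioxolan-2-yl member carries a 1,3-dioxolan-2-yl group where the methoxycarbonyloxy member carries a methoxycarbonyloxy group. In both members the carbonyl carbon C2 is double-bonded to O6 and bears a methyl group and a methylene group. The changed group stands on that methylene carbon: the methylene carbon lies next to C2, and the group sits further off. The 1,3-dioxolan-2-yl group is a five-membered ring of two oxygens and three carbons, attached through the carbon between the two oxygens. The methoxycarbonyloxy group is attached through an oxygen, which is bonded to a carbonyl carbon bearing a methoxy group. The partner in both members is the amine borane, in which B3 is bonded to N8; B3 bears H3 and N8 bears H8. Two bonds form, H3-C2 and H8-O6, and two break, B3-H3 and H8-N8. C2-O6 drops to a single bond. The products of both members are a boron-nitrogen molecule, with two hydrogens on B3 and two on N8, and an alcohol, in which C2 bears the former H3 and O6 bears the former H8.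

Which barrier is the lower is said only for gaps over 1.0 kcal/mol; the barriers are told in electronic energy, in the gas phase; both levels are asked on one set of geometries, optimised at B3LYP-D3(BJ)/def2-SVP; for either member a barrier is the height above the separated molecules.

The barriers at M06-2X/def2-TZVP are 4.8 kcal/mol for the 1,3-dioxolan-2-yl member and 2.4 kcal/mol for the methoxycarbonyloxy member; the gap is 2.4 kcal/mol, and the lower barrier is the methoxycarbonyloxy member's.

The 1,3-dioxolan-2-yl member comes to a barrier of 7.0 kcal/mol at ωB97M-V/def2-TZVP, the methoxycarbonyloxy member to one of 5.0 kcal/mol: the methoxycarbonyloxy member has the lower one, by 2.0 kcal/mol.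

With the change of level the 1,3-dioxolan-2-yl member's barrier moves by +2.2 kcal/mol and the methoxycarbonyloxy member's by +2.6 kcal/mol; taken as the methoxycarbonyloxy member's barrier less the 1,3-dioxolan-2-yl member's, the gap is -2.4 kcal/mol at M06-2X/def2-TZVP and -2.0 kcal/mol at ωB97M-V/def2-TZVP, a move of 0.4 kcal/mol.

Across 85 counted pairs of 88 reactions in this class, a single barrier moves by a median of 1.9 kcal/mol, the gap of a pair by a median of 0.2 kcal/mol, signs left aside; eight of ten gaps keep within 0.3 kcal/mol; among the 49 pairs with a called gap at M06-2X/def2-TZVP the order is the same at ωB97M-V/def2-TZVP for 48, the other way round for none and too close to call for 1; this pair is among those counted.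

Turning to a further pair of the class, take the gap at M06-2X/def2-TZVP as the estimate of the gap at ωB97M-V/def2-TZVP, usually to within 0.3 kcal/mol; a barrier by itself moves by 1.9 kcal/mol in the median, at least twice as far as a gap (0.2 kcal/mol); the 0.3 kcal/mol comes from the spread of the gaps' moves and holds nothing of the error of either level.

The gap of this pair moves by 0.4 kcal/mol, which lies beyond the 0.3 kcal/mol of eight in ten; the methoxycarbonyloxy member has the lower barrier at M06-2X/def2-TZVP and at ωB97M-V/def2-TZVP alike: the order holds.

How often such an estimate holds was counted on some computed cases of the class; for further cases it may hold less often.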